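The bonds to be made in `Fc1ccccc1[C:7]([CH:3]=[C:9]=[O:1])=[O:6].C[C:2]#[CH:10]>>C[c:2]1[c:9](=[O:1])[cH:3][c:7](-c2ccccc2F)[o:6][cH:10]1` are O6-C10 and C9-C2, and each of them joins one reactant to the other. The step drawn here, read from left to right, is a [4+2] cycloaddition of an alpha-oxoketene with an alkyne to a 4H-pyran-4-one. The left side holds two molecules. One of them, `[O:1]=[C:9]=[CH:3][C:7](=[O:6])c1ccccc1F`, is an open chain in which an ortho-fluorophenyl ring carries the ketone carbon C7, double-bonded to O6. C7 is joined by a single bond to C3, a carbon bearing one hydrogen, and C3 is double-bonded to the ketene carbon C9, which is double-bonded in turn to O1. The other molecule, `[CH:10]#[C:2]C`, is propyne: C2 and C10 share a triple bond, C2 carries the methyl group and C10 carries a hydrogen. The right side holds one molecule, `C[c:2]1[cH:10][o:6][c:7](-c2ccccc2F)[cH:3][c:9]1=[O:1]`, a six-membered ring of five carbons and one oxygen. In this ring the former ketone oxygen O6 is bonded to C7 and C10, and C9, now a carbonyl carbon bearing O1, is bonded to C3 and C2. C7-C3 rises to a double bond, while O6-C7 and C3-C9 each drop to a single bond. C10-C2 is a triple bond on the left and a double bond on the right. No pair of atoms bonded on the left is parted on the right. The methyl group stands on C2, next to C9, and the fluorophenyl ring stands on C7, next to O6; C3 and C10 each bear one hydrogen. Electronic energies in the gas phase are used throughout; one set of geometries, optimised at B3LYP-D3(BJ)/def2-SVP, serves both levels; each reaction energy is taken between the separate, relaxed molecules of the two sides. This step's reaction energy is -61.6 kcal/mol at B3LYP-D3(BJ)/def2-SVP and -53.9 kcal/mol at B3LYP-D3(BJ)/def2-TZVP: a shift of +7.7 kcal/mol. In this class, with 277 steps counted, the shift has a median of +7.7 kcal/mol, eight of ten from +7.0 kcal/mol to +8.8 kcal/mol; this step is among those counted and lies inside that span. On a further step of the class, the class's rule gives that step's reaction energy at B3LYP-D3(BJ)/def2-TZVP as the one at B3LYP-D3(BJ)/def2-SVP plus 7.7 kcal/mol; 1.1 kcal/mol is the margin (how far that span reaches from its median); that margin is on the change of level alone. On this step -61.6 kcal/mol plus 7.7 kcal/mol gives -53.9 kcal/mol, which is the value computed at B3LYP-D3(BJ)/def2-TZVP to the tenth.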